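To the forecaster, the pair `[H]/N=N/C(=C)NC=O` and `[H]/N=N/C(=C)N=C=O` pictured a loss of dihydrogen from two neighbouring atoms of a formamide unit. In the labelled reaction `[H]/N=N/C(=C)[NH:8][CH:6]=O>>[H][H].[H]/N=N/C(=C)[N:8]=[C:6]=O` the nitrogen N8 carries H8, and the formyl carbon C6 next to it carries H6. The bonds N8-H8 and C6-H6 break, H8-H6 forms, and N8-C6 rises to a double bond as the isocyanate group appears. The reacting atoms N8, H8, H6 and C6 close a ring of four atoms at the transition state.

The forecaster reasoned that such a ring of four forces the two hydrogens toward each other while each is still partly bound to its heavy atom. It reasoned that the overlap of the orbital phases would be poor in this arrangement, so that the barrier should be high whatever the substituents. The diazenyl vinyl group on N8 was expected to leave the geometry of the four centres unchanged. The forecaster thought that both bonds to hydrogen would have to be largely broken before the new bond between the hydrogens could pay anything back. The saddle point should therefore lie late on the path, in the forecaster's view. The distance between the two hydrogens was expected to be close to that of free dihydrogen though still longer. The bond from N8 to H8 should stand stretched beyond an ordinary bond of its kind. For the height of the climb, the forecaster assumed the range that it judged typical of unimolecular dihydrogen losses from amides and aldehydes.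

The geometry comes next, beginning with the new bond. The optimised saddle point has an H8-H6 distance of 1.00 Å at the transition state, against an H8-H6 distance of 0.76 Å at the product end of the path. The blind forecast of 1.02 Å for H8-H6 at the transition state is 0.02 Å longer than the calculated value and counts as a hit. The nitrogen end of the ring starts from an N8-H8 distance of 1.02 Å at the reactant end of the path, and the calculation finds an N8-H8 distance of 1.40 Å at the transition state. For this second length, the forecast of 1.42 Å for N8-H8 is 0.02 Å longer than the calculated value and counts as a hit. At the carbon end, the formyl hydrogen begins with a C6-H6 distance of 1.12 Å at the reactant end of the path and reaches a C6-H6 distance of 1.49 Å at the transition state. The structure is a true saddle point with a single imaginary frequency of 1931i cm-1. In that motion, of the stretching of the three forming and breaking bonds in the imaginary mode, H8-H6 makes up 44%, and of the stretching of the three forming and breaking bonds in the imaginary mode, N8-H8 makes up 40%.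

How much bonding remains in the ring is a question for the bond orders. As to their definition, the bond orders are of Wiberg's kind, in the IAO basis and the charges are IAO charges, at B3LYP-D3(BJ)/def2-SVP. The two hydrogens share an H8-H6 bond order of 0.35 at the transition state, and the heavy-atom link shows an N8-C6 bond order of 1.47. Between the two breaking bonds, the bond order of C6-H6 at the transition state, 0.38, is larger than that of N8-H8, 0.32. Expressed as progress, H8-H6 stands at 35% of its change in bond order at the transition state. C6-H6 stands at 57% of its change in bond order, and N8-H8 stands at 64% of its change in bond order. At the transition state, N8-H8 is further along than H8-H6, and C6-H6 is further along than H8-H6 at the transition state. On average the three forming and breaking bonds stand at 52% of their change in bond order at the transition state, and the step has a synchronicity of 0.84 at the transition state. On the position of the saddle point along the path, the blind forecast that the transition state would be late does not hold: this is a central transition state. Along the path the bonds change in one stage.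

The charges tell where the electrons of the two hydrogens go. The formyl hydrogen carries 0.09 e on H6 at the reactant end of the path and -0.07 e on H6 at the transition state. The hydrogen on nitrogen has 0.28 e on H8 at the reactant end of the path and 0.26 e on H8 at the transition state. The carbon that gives up H6 bears 0.31 e on C6 at the reactant end of the path and 0.46 e on C6 at the transition state.

What remains is the energy. A word on convention: what follows is electronic energy at ωB97M-V/def2-TZVP on geometries from B3LYP-D3(BJ)/def2-SVP in the gas phase wherever nothing else is named, with each barrier counted from the minimum at the reactant end of the path. The two ends of the path are separated by a 28.7 kcal/mol reaction energy in electronic energy between the minima at the two ends of the path at ωB97M-V/def2-TZVP//B3LYP-D3(BJ)/def2-SVP in the gas phase. The geometry method itself yields a barrier of 84.9 kcal/mol in electronic energy above the minimum at the reactant end of the path at B3LYP-D3(BJ)/def2-SVP in the gas phase. A second functional on the same structures returns a barrier of 87.8 kcal/mol in electronic energy above the minimum at the reactant end of the path at M06-2X/def2-TZVP//B3LYP-D3(BJ)/def2-SVP in the gas phase. The reference functional places the saddle point at a barrier of 86.2 kcal/mol in electronic energy above the minimum at the reactant end of the path at ωB97M-V/def2-TZVP//B3LYP-D3(BJ)/def2-SVP in the gas phase. Regarding this height, the blind forecast of 77.0 kcal/mol for the barrier in electronic energy above the minimum at the reactant end of the path at ωB97M-V/def2-TZVP//B3LYP-D3(BJ)/def2-SVP in the gas phase lies 9.2 kcal/mol under the calculated value.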